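`O=[C:7]=[CH:8]/[CH:2]=[C:6](/c1cccc(Cl)c1)[CH:5]=[CH2:4]`

Which of the bonds C7-C4, C8-C2, C6-C5, C7-C8, C2-C6 and C5-C4 have to be made or broken in `O=[C:7]=[CH:8]/[CH:2]=[C:6](/c1cccc(Cl)c1)[CH:5]=[CH2:4]>>O=[C:7]1[CH2:4][CH:5]=[C:6](c2cccc(Cl)c2)[CH:2]=[CH:8]1`?

The step drawn here, read from left to right, is a six-electron ring closure of a dienylketene to a cyclohexa-2,4-dienone.

What is the starting molecule? It is an open chain of six carbon atoms, read from C7 to C4. C7 is the ketene carbon: it bears the oxygen by a double bond and is joined to C8 by a second double bond. C8 bears one hydrogen and a single bond to C2. C2 bears one hydrogen and a double bond to C6. C6 carries an aryl group, a phenyl ring with chlorine in the meta position, and a single bond to C5. C5 bears one hydrogen and a double bond to C4, and C4 is the methylene end of the chain, with two hydrogens. The double bond C2-C6 is drawn with C8 and C5 on the same side and the aryl group opposite C8.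

Which bond is made? C7-C4 forms: the ketene carbon at one end of the chain bonds to the methylene carbon at the other. It is the one bond that forms, and no bond breaks.

What becomes of the other five bonds? C7-C8 drops to a single bond, C2-C6 drops to a single bond and C5-C4 drops to a single bond. C8-C2 rises to a double bond and C6-C5 rises to a double bond. No hydrogen moves from one carbon to another.

What is new in the product? A ring of six carbon atoms, closed at C7-C4, in which C7 is a ketone carbon bound to C8 and C4, and C4 is a ring methylene bound to C7 and C5. Beyond the aryl group on C6, the carbons of the chain carry hydrogens and the oxygen on C7.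

Counted from the minimum at the reactant end of the path; in this class one molecule passes through the saddle point; all at B3LYP-D3(BJ)/def2-SVP, geometries and harmonic frequencies too, as an ideal gas at 298.15 K and 1 atm. A Gibbs free energy of activation adds to the electronic barrier the changes in zero-point energy, thermal enthalpy and, times minus the temperature, entropy. 6.8 kcal/mol in electronic energy, 7.9 kcal/mol in free energy: a correction of +1.1 kcal/mol. One molecule keeps its translation and nearly all its rotation: the entropy term alone comes to +1.9 kcal/mol. 53 reactions of the class are counted: their median correction is +1.0 kcal/mol, and four of five run from +0.6 kcal/mol to +1.2 kcal/mol; here it lies inside that range. Among these reactions a correction of +1.0 kcal/mol brought the electronic barrier to the one in free energy, within a margin of 0.4 kcal/mol, in at least four cases in five. Here: 6.8 kcal/mol plus 1.0 kcal/mol makes 7.8 kcal/mol, against 7.9 kcal/mol computed: 0.1 kcal/mol apart, inside the margin.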